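Exam question: for the step `C/[CH:10]=[CH:3]\c1cc(F)cc(F)c1.C[C:2](=[O:4])[O:6][OH:8]>>C[C@@H:10]1[C@H:3](c2cc(F)cc(F)c2)[O:8]1.C[C:2]([OH:4])=[O:6]`, how high is the barrier, and how far does that number differ from one level of theory to another?

Three bonds form: C10-O8, C3-O8 and H8-O4. Two break: O8-H8 and O8-O6. In the alkene, C10 carries the methyl group and C3 the difluorophenyl ring. In the peracid, O8 carries H8 and is joined to O6, which sits on C2, and C2 also holds O4 by a double bond. C10-C3 drops to a single bond. O6-C2 rises to a double bond, and C2-O4 drops to a single bond. The first product carries a three-membered ring of two carbons and one oxygen. The step drawn here, read from left to right, is an epoxidation of an alkene by a peracid (the Prilezhaev reaction).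

The saddle point and the minima on both sides were optimised at B3LYP-D3(BJ)/def2-SVP, and every other level is a single point on those structures. How high is the barrier at the geometry's own level, what do the other levels give for this saddle point, and how far does each stand from the first number?

What follows is electronic energy at B3LYP-D3(BJ)/def2-SVP in the gas phase, with each barrier counted from the separated molecules, wherever nothing else is named. The step has an 11.7 kcal/mol barrier at B3LYP-D3(BJ)/def2-SVP in the gas phase, in electronic energy, above the separated molecules. Staying with the same basis set, the calculation gives a 17.1 kcal/mol barrier at B3LYP/def2-SVP//B3LYP-D3(BJ)/def2-SVP in the gas phase, in electronic energy, above the separated molecules. Changing the basis set brings a 13.9 kcal/mol barrier at B3LYP-D3(BJ)/def2-TZVP//B3LYP-D3(BJ)/def2-SVP in the gas phase, in electronic energy, above the separated molecules. Of the two levels with other functionals, one yields a 15.8 kcal/mol barrier at PBE0-D3(BJ)/def2-SVP//B3LYP-D3(BJ)/def2-SVP in the gas phase, in electronic energy, above the separated molecules. The remaining level stands at a 28.6 kcal/mol barrier at M06-2X/def2-TZVP//B3LYP-D3(BJ)/def2-SVP in the gas phase, in electronic energy, above the separated molecules.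

Now the reaction energies, taken between the two sides as drawn. The geometry's own level has a reaction energy of -49.7 kcal/mol at B3LYP-D3(BJ)/def2-SVP in the gas phase, in electronic energy, between the separate, relaxed molecules of the two sides. Next in the same order stand a reaction energy of -49.8 kcal/mol at B3LYP/def2-SVP//B3LYP-D3(BJ)/def2-SVP in the gas phase, in electronic energy, between the separate, relaxed molecules of the two sides and a reaction energy of -46.7 kcal/mol at B3LYP-D3(BJ)/def2-TZVP//B3LYP-D3(BJ)/def2-SVP in the gas phase, in electronic energy, between the separate, relaxed molecules of the two sides. The two remaining levels give a reaction energy of -55.1 kcal/mol at PBE0-D3(BJ)/def2-SVP//B3LYP-D3(BJ)/def2-SVP in the gas phase, in electronic energy, between the separate, relaxed molecules of the two sides and a reaction energy of -54.9 kcal/mol at M06-2X/def2-TZVP//B3LYP-D3(BJ)/def2-SVP in the gas phase, in electronic energy, between the separate, relaxed molecules of the two sides.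

What remains is the distance of each barrier from the geometry's own level. In the same order as before, at B3LYP-D3(BJ)/def2-SVP, in electronic energy, the D3(BJ) dispersion term lowers the barrier, counted from the separated molecules, by 5.4 kcal/mol. Set against B3LYP-D3(BJ)/def2-SVP, B3LYP-D3(BJ)/def2-TZVP//B3LYP-D3(BJ)/def2-SVP raises the barrier, counted from the separated molecules, by 2.2 kcal/mol; both barriers are in electronic energy in the gas phase. Next in turn, set against B3LYP-D3(BJ)/def2-SVP, PBE0-D3(BJ)/def2-SVP//B3LYP-D3(BJ)/def2-SVP raises the barrier, counted from the separated molecules, by 4.1 kcal/mol; both barriers are in electronic energy in the gas phase. Finally, set against B3LYP-D3(BJ)/def2-SVP, M06-2X/def2-TZVP//B3LYP-D3(BJ)/def2-SVP raises the barrier, counted from the separated molecules, by 16.9 kcal/mol; both barriers are in electronic energy in the gas phase. Outside that comparison, ωB97M-V/def2-TZVP, which benchmarks usually find more accurate, gives this step a barrier of 24.5 kcal/mol on the same geometries. ωB97M-V/def2-TZVP also gives this step a reaction energy of -52.1 kcal/mol, though there it is not clearly the better level.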